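How high is the barrier in `COC(=O)[C:4]#[N+:7][N-:8]C.CS(=O)(=O)[C:2](C)=[CH2:5]>>COC(=O)[C:4]1=[N:7][N:8](C)[CH2:5][C@@:2]1(C)S(C)(=O)=O`, and what does its transition state look like?

The forecaster thought that the ester on C4 would drain electron density from the dipole. It reasoned that the sulfonyl group on C2 would do the same to the alkene. The forecaster concluded that two electron-poor components would meet across a wider orbital gap.

Before we follow that thought further, let us read the drawing together. As drawn, from left to right, this step is a 1,3-dipolar cycloaddition of a nitrile imine to an alkene. Partner A is `C[N-:8][N+:7]#[C:4]C(=O)OC`, which bears C4, N7 and N8, and partner B is `[CH2:5]=[C:2](C)S(C)(=O)=O`, which bears C2 and C5. In partner A, C4 carries the ester group and is drawn with a triple bond to N7. N7 bears a formal positive charge, while N8 bears a formal negative charge and a methyl group. In partner B, C2 carries a methyl group and the sulfonyl group, and C5 is the methylene end of the double bond. Two new bonds are drawn, C4-C2 and N8-C5, and they close a five-membered ring of C4, N7, N8, C5 and C2. The C2-C5 bond drops to a single bond, and the C4-N7 bond drops to a double bond. C2 then carries the methyl group, the sulfonyl group, C4 and C5.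

Now back to the forecaster. It reasoned that the ester on C4 would have to slide past the methyl and sulfonyl groups on C2 as the ring closed. The forecaster expected this and the orbital gap to push the barrier up. It reasoned that N8 would reach the open methylene carbon C5 readily. The forecaster expected the contact at C2 to be the harder one to close, so the distance from N8 to C5 should be the shorter of the two at the saddle point. The forecaster reasoned that making two sigma bonds from a pi bond and a dipole would release a great deal of energy. The saddle point should therefore be early, with a geometry closer to the separated reactants than to the ring.

Now we can turn to the calculation, and one convention comes first: energies are given in electronic energy at ωB97M-V/def2-TZVP//B3LYP-D3(BJ)/def2-SVP in the gas phase and a barrier is counted from the separated molecules, unless something else is named. For this step the calculation gives a 2.0 kcal/mol barrier at ωB97M-V/def2-TZVP//B3LYP-D3(BJ)/def2-SVP in the gas phase, in electronic energy, above the separated molecules. The blind forecast of 13.0 kcal/mol for the barrier in electronic energy above the separated molecules at ωB97M-V/def2-TZVP//B3LYP-D3(BJ)/def2-SVP in the gas phase was 11.0 kcal/mol too high. The whole step comes with a reaction energy of -72.7 kcal/mol at ωB97M-V/def2-TZVP//B3LYP-D3(BJ)/def2-SVP in the gas phase, in electronic energy, between the separate, relaxed molecules of the two sides.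

Next, the geometry of the saddle point, beginning at the carbon end of the dipole. The optimised structure has C4-C2 measuring 2.36 Å at the transition state. The forecast of 2.40 Å for C4-C2 was 0.04 Å too long, which counts as a hit. The nitrogen end is the second distance to inspect. Here the structure has N8-C5 measuring 2.28 Å. The forecast of 2.20 Å for N8-C5 was 0.08 Å too short, which counts as a hit. At the other end of the path stand C4-C2 measuring 1.53 Å at the product end of the path and N8-C5 measuring 1.46 Å.

Distances are one measure, and electrons give us another. Bond orders are Wiberg bond orders in the IAO basis and charges are IAO charges, at B3LYP-D3(BJ)/def2-SVP. The two new contacts show a bond order of 0.23 for C4-C2 at the transition state and a bond order of 0.27 for N8-C5. Among the bonds present from the start, the saddle point has a bond order of 2.06 for C4-N7, a bond order of 1.63 for C2-C5 and a bond order of 1.48 for N8-N7. Between the two molecules, partner A has given up 0.11 e of charge at the transition state, and partner B has taken up 0.11 e of charge at the transition state. On average the two forming bonds stand at 25% of their change in bond order at the transition state, and the calculation reports a synchronicity of 0.93 at the transition state. The blind forecast that the transition state would be early holds: the saddle point is early.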